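`CC(C)(C)[C:7]#[N+:1][N-:8]C.C[CH:2]=[CH2:3]`

What happens to this cycloaddition when the methyl group on C2 is replaced by a formyl group?

Let us begin with the drawing. Here is the methyl member: `CC(C)(C)[C:7]#[N+:1][N-:8]C.C[CH:2]=[CH2:3]>>CC(C)(C)[C:7]1=[N:1][N:8](C)[CH2:3][C@H:2]1C`. The formyl member has the same labels on a different alkene: `CC(C)(C)[C:7]#[N+:1][N-:8]C.O=C[CH:2]=[CH2:3]>>CC(C)(C)[C:7]1=[N:1][N:8](C)[CH2:3][C@@H:2]1C=O`. The molecule `C[N-:8][N+:1]#[C:7]C(C)(C)C` is common to both, with a tert-butyl group on C7, a methyl group on N8, and N1 between those two atoms. In the alkene, C2 is double-bonded to C3. C3 is a plain methylene end, and C2 carries the group that varies: a methyl group in `[CH2:3]=[CH:2]C` and a formyl group in `[CH2:3]=[CH:2]C=O`. C7-C2 forms and N8-C3 forms, so the two molecules close a ring. The varied group therefore sits directly on an atom that gains a bond, and the carbon bearing the tert-butyl group becomes its neighbour.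

Before any numbers, what would one expect from these structures? The forecaster reasoned that this dipole is a nucleophile with a high-lying occupied orbital. It reasoned that the main interaction should run from that orbital into the unoccupied orbital of the alkene. The forecaster thought a conjugated aldehyde on C2 would lower that unoccupied orbital strongly and stabilize the transition state. The methyl group was thought to raise that orbital and to offer no conjugation. The forecaster expected a clearly lower barrier for the formyl member, and it guessed a definite size for that gap.

Unless the sentence names something else, read every energy as electronic energy at ωB97M-V/def2-TZVP on geometries from B3LYP-D3(BJ)/def2-SVP in the gas phase and every barrier as measured from the separated molecules. On the direction, the blind forecast that the formyl member would have the lower barrier holds: the barrier in electronic energy above the separated molecules at ωB97M-V/def2-TZVP//B3LYP-D3(BJ)/def2-SVP in the gas phase for the methyl member, 7.5 kcal/mol, is higher than that for the formyl member, -2.0 kcal/mol. As for the size of the gap, the blind forecast of 5.5 kcal/mol for the gap by which the formyl member would lie below the other, both barriers taken in electronic energy above the separated molecules at ωB97M-V/def2-TZVP//B3LYP-D3(BJ)/def2-SVP in the gas phase, came out 4.0 kcal/mol too small. From the methyl member to the formyl member, the barrier in electronic energy above the separated molecules at ωB97M-V/def2-TZVP//B3LYP-D3(BJ)/def2-SVP in the gas phase of the formyl member lies 9.5 kcal/mol below that of the methyl member. A second pair of barriers stands beside these: the barrier in electronic energy above the separated molecules at B3LYP-D3(BJ)/def2-SVP in the gas phase for the methyl member, 3.8 kcal/mol, is higher than that for the formyl member, -6.6 kcal/mol.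

Now look inside each transition state. By bond order is meant the Wiberg bond order in the IAO basis, at B3LYP-D3(BJ)/def2-SVP. The bond to ask about now is the one at the carbon that carries the group, C7-C2. C7-C2 at the transition state of the methyl member, 2.38 Å, is shorter than that bond at the transition state of the formyl member, 2.50 Å. In bond order, the share of its change in bond order that C7-C2 has made at the transition state of the methyl member, 26%, is larger than that at the transition state of the formyl member, 16%. Then comes N8-C3, the bond at the methylene end. N8-C3 at the transition state of the formyl member, 2.21 Å, is shorter than that bond at the transition state of the methyl member, 2.34 Å. For this bond, the share of its change in bond order that N8-C3 has made at the transition state of the methyl member, 25%, and that at the transition state of the formyl member, 26%, are about the same. Within the methyl member, at the transition state of the methyl member, C7-C2 and N8-C3 are about equally far along. Placed along the path, the transition state is early in both members.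

The step ends in a ring of five atoms, `C[C@@H]1CN(C)N=C1C(C)(C)C` for the methyl member and `CN1C[C@H](C=O)C(C(C)(C)C)=N1` for the formyl member. For the overall change, the reaction energy in electronic energy between the separate, relaxed molecules of the two sides at ωB97M-V/def2-TZVP//B3LYP-D3(BJ)/def2-SVP in the gas phase for the formyl member, -67.6 kcal/mol, is higher than that for the methyl member, -69.0 kcal/mol.

And does the barrier go with the C7-C2 distance at the transition state?

In this pair the lower barrier in electronic energy above the separated molecules at ωB97M-V/def2-TZVP//B3LYP-D3(BJ)/def2-SVP in the gas phase goes with the longer C7-C2 distance at the transition state.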